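`O=c1o[cH:1][cH:2][cH:5][c:8]1C(F)(F)F.c1csc([C:3]#[CH:7])c1>>O=C1O[C@H:1]2[CH:2]=[CH:5][C@:8]1(C(F)(F)F)[C:3](c1cccs1)=[CH:7]2`

`O=c1o[cH:1][cH:2][cH:5][c:8]1C(F)(F)F.CC(C)(C)[C:3]#[CH:7]>>CC(C)(C)[C:3]1=[CH:7][C@H:1]2OC(=O)[C@:8]1(C(F)(F)F)[CH:5]=[CH:2]2`

Read from left to right, both reactions drawn here are of one class: each is a Diels-Alder reaction of a 2-pyrone with an alkyne.

The 2-thienyl member and the tert-butyl member differ in one group, the substituent on C3 of the terminal alkyne: the 2-thienyl member has there a thiophene ring, bound through the ring carbon next to sulfur, and the tert-butyl member a quaternary carbon with three methyl groups. C7, the other alkyne carbon, carries a hydrogen in both. The partner of the alkyne is one and the same molecule in both members, a six-membered lactone ring of one ring oxygen, a carbonyl carbon and four ring carbons. Those four run in sequence from C1, bound to the ring oxygen, through C2 and C5 to C8, which closes the ring to the carbonyl carbon and bears a trifluoromethyl group. In both reactions two bonds form, C8-C3 and C1-C7, and none breaks as drawn. C3, the atom with the changed group, is therefore itself a reacting atom, and its partner in the new bond is the carbon with the trifluoromethyl group. The triple bond C3-C7 of the alkyne is a double bond in the product. Each product is a bicyclic lactone with bridgeheads C1 and C8, linked by three bridges: C2 and C5 with a double bond between them, C3 and C7 with a double bond between them, and the ring oxygen with the carbonyl carbon.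

One set of geometries, from B3LYP-D3(BJ)/def2-SVP, serves both levels; either member's barrier starts from the separated molecules; all barriers here are electronic energies in the gas phase; a gap is called only where it is larger than 1.0 kcal/mol.

At B3LYP-D3(BJ)/def2-SVP the calculation gives 14.1 kcal/mol for the 2-thienyl member and 18.9 kcal/mol for the tert-butyl member; the 2-thienyl member's is the lower by 4.8 kcal/mol.

At ωB97M-V/def2-TZVP the barrier is 24.0 kcal/mol for the 2-thienyl member and 26.0 kcal/mol for the tert-butyl member; the 2-thienyl member's is the lower by 2.0 kcal/mol.

The barriers move by +9.9 kcal/mol for the 2-thienyl member and by +7.1 kcal/mol for the tert-butyl member between B3LYP-D3(BJ)/def2-SVP and ωB97M-V/def2-TZVP: the gap (the tert-butyl member's barrier less the 2-thienyl member's) goes from +4.8 kcal/mol to +2.0 kcal/mol and so moves by 2.8 kcal/mol.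

Taking the counted pairs of the class together, 533 pairs of 315 reactions, the sizes of the moves have these medians: 4.6 kcal/mol for a barrier, 0.6 kcal/mol for a gap; for eight of ten gaps the move is 1.4 kcal/mol or less; of the 344 pairs whose gap is called at B3LYP-D3(BJ)/def2-SVP, the order at ωB97M-V/def2-TZVP is the same in 251, the reverse in 14 and too close to call in 79; this pair is among those counted.

With a further pair of the class in view, the gap at B3LYP-D3(BJ)/def2-SVP carries over to ωB97M-V/def2-TZVP as it is, within 1.4 kcal/mol in eight cases of ten; a single barrier is another matter: its median move, 4.6 kcal/mol, is at least twice the gap's, 0.6 kcal/mol; these numbers are on the change of level alone, not on how true either level is.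

With 2.8 kcal/mol, the move of this pair's gap lies beyond the allowance of 1.4 kcal/mol; the order of the two holds, with the 2-thienyl member the lower at B3LYP-D3(BJ)/def2-SVP as at ωB97M-V/def2-TZVP.

How often such an estimate holds was counted on some computed cases of the class; for further cases it may hold less often.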